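Let us begin with what stands on the board. The methyl member is `C[N:3](C)[C:9](=O)[C:1]#[C:2]N`, the hydrogen member is `C[NH:3][C:9](=O)[C:1]#[C:2]N`. In both, an amide nitrogen N3 is joined to the carbonyl carbon C9. C9 is joined to C1 of a triple bond, and the other alkyne carbon, C2, bears an amino group. N3 carries one methyl group in each molecule. The second group on N3 is what we vary: a further methyl group in one member, a hydrogen in the other. The varied position is thus an atom that takes part in both bond changes. Written out for the methyl member, the step is `C[N:3](C)[C:9](=O)[C:1]#[C:2]N>>C[N:3](C)[C:2](N)=[C:1]=[C:9]=O`. N3-C9 breaks and N3-C2 forms. The reacting atoms N3, C9, C1 and C2 make a ring of four atoms at the transition state.

What would one say from the drawings alone? The forecaster pictured N3 as a nucleophile toward C2 while its bond to C9 loosens. It reasoned that the bridging nitrogen would carry partial positive charge, since its lone pair would be committed to the new bond ahead of the release of the old one. The forecaster argued that alkyl groups should steady such a nitrogen through polarization, and that the nitrogen with two methyl groups should be the better donor. It thought that the greater size of the dimethylamino group near the amino group on C2 would take back part of this advantage. It also thought that the N-H bond of the hydrogen member could turn toward that amino group and steady its transition state. The forecaster expected these effects to trim the advantage without reversing it. It expected the methyl member to have the lower barrier.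

A word on conventions: energies are given in electronic energy at ωB97M-V/def2-TZVP//B3LYP-D3(BJ)/def2-SVP in the gas phase, unless something else is named, and a barrier is counted from the minimum at the reactant end of the path. As to the order of the two members, the blind forecast that the methyl member would have the lower barrier holds: the barrier in electronic energy above the minimum at the reactant end of the path at ωB97M-V/def2-TZVP//B3LYP-D3(BJ)/def2-SVP in the gas phase for the methyl member, 53.3 kcal/mol, is lower than that for the hydrogen member, 55.7 kcal/mol. On the size of the separation, the blind forecast of 2.0 kcal/mol for the gap by which the methyl member would lie below the other, both barriers taken in electronic energy above the minimum at the reactant end of the path at ωB97M-V/def2-TZVP//B3LYP-D3(BJ)/def2-SVP in the gas phase, came out 0.4 kcal/mol too small, which counts as a hit. Stated member to member, the barrier in electronic energy above the minimum at the reactant end of the path at ωB97M-V/def2-TZVP//B3LYP-D3(BJ)/def2-SVP in the gas phase of the methyl member lies 2.4 kcal/mol below that of the hydrogen member.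

Now we look at the two saddle points. For what comes next, by bond order is meant the Wiberg bond order in the IAO basis, by charge the IAO charge, at B3LYP-D3(BJ)/def2-SVP. In the calculation, the transition state is early in both members. Going through the bonds and the carbon atoms, we find that the two members are about the same in the share of its change in bond order that N3-C2 has made, the share of its change in bond order that N3-C9 has made, the charge on C2 and the charge on C9, all at the transition state. The varied group stands on N3, and there the charge on N3 at the transition state of the hydrogen member, -0.30 e, is more negative than that at the transition state of the methyl member, -0.16 e. Both are negative, so by this measure of net charge the forecaster's guess of a partial positive charge on N3 does not hold. At the end of the step, the reaction energy in electronic energy between the minima at the two ends of the path at ωB97M-V/def2-TZVP//B3LYP-D3(BJ)/def2-SVP in the gas phase for the hydrogen member, -8.2 kcal/mol, is lower than that for the methyl member, -5.7 kcal/mol. At the geometry's own level the methyl member has a 56.4 kcal/mol barrier in electronic energy above the minimum at the reactant end of the path at B3LYP-D3(BJ)/def2-SVP in the gas phase for the methyl member. The hydrogen member has a 58.2 kcal/mol barrier in electronic energy above the minimum at the reactant end of the path at B3LYP-D3(BJ)/def2-SVP in the gas phase for the hydrogen member.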